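Which bonds change when this four-membered lactone comes apart into two ketenes, and what do two kinds of calculation give for its barrier?

Start with what sits on and next to the reacting atoms in the reaction as drawn: `C/C(C1OCCO1)=[C:1]1\[CH2:8][C:9](=O)[O:6]1>>CC(C1OCCO1)=[C:1]=[O:6].O=[C:9]=[CH2:8]`. The step drawn here, read from left to right, is a [2+2] cycloreversion of a 4-alkylidene beta-lactone to two ketenes.

The reactant, `C/C(=[C:1]1\[CH2:8][C:9](=O)[O:6]1)C1OCCO1`, has a four-membered ring made of C1, C8, C9 and O6. C1 is the ring carbon that carries the exocyclic carbon-carbon double bond. The outer carbon of that double bond bears two groups: a methyl group and a dioxolane ring, joined through the carbon that lies between the two oxygens of the dioxolane. C8 is a methylene carbon with two hydrogens, and it links C1 to C9. C9 is the carbonyl carbon of the lactone: it bears an exocyclic oxygen and is bonded to the ring oxygen O6. O6 is bonded to C1 as well, so this one oxygen bridges C1 and C9.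

Now go round the ring bond by bond. Two bonds break, and they share no atom: C8-C1 and C9-O6. The two remaining ring bonds stay in place, and each gains double-bond character: C8-C9 rises to a double bond, and O6-C1 rises to a double bond. The ring is gone in the products. In `CC(=[C:1]=[O:6])C1OCCO1`, C1 bears a double bond to O6 beside its double bond to the outer carbon, which still carries the methyl group and the dioxolane ring. In `[CH2:8]=[C:9]=O`, C9 bears double bonds to C8 and to its carbonyl oxygen, and C8 is a methylene end.

The geometries come from B3LYP-D3(BJ)/def2-SVP; the barriers, electronic energies in the gas phase, count from the reactant at its lowest located minimum. The barrier of this step: 49.5 kcal/mol at B3LYP-D3(BJ)/def2-SVP; 45.2 kcal/mol at B3LYP-D3(BJ)/def2-TZVP; the move, -4.3 kcal/mol. Eight of ten of the 42 steps of its class computed alike show a move between -4.5 kcal/mol and -3.4 kcal/mol, with a median of -4.1 kcal/mol: this step lies inside that span. The barrier at B3LYP-D3(BJ)/def2-SVP with the class's median added came within 0.7 kcal/mol of the barrier at B3LYP-D3(BJ)/def2-TZVP in eight of ten or more of these steps: allow for as much on a next step of the class. On this step itself 49.5 kcal/mol with the median added gives 45.4 kcal/mol, 0.2 kcal/mol from the 45.2 kcal/mol at B3LYP-D3(BJ)/def2-TZVP: within that allowance; without the median added the miss is 4.3 kcal/mol; this step is itself among the 42 steps counted.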